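`CO[C:8]1=[C:7](C=O)[CH2:6][N:2]=[N:1][CH2:4]1`

We start with what sits on the ring. C8 carries a methoxy group, C7 carries a formyl group, and a double bond joins these two carbons. Beside C7 stands the methylene carbon C6, beside C8 the methylene carbon C4, and these hold the two doubly bonded nitrogens, C6 on N2 and C4 on N1. We write the step out in full: `CO[C:8]1=[C:7](C=O)[CH2:6][N:2]=[N:1][CH2:4]1>>CO[C:8]([C:7](C=O)=[CH2:6])=[CH2:4].[N:2]#[N:1]`. Reading across, we see that C6-N2 and C4-N1 break and the two nitrogens leave as dinitrogen. C6-C7 rises to a double bond, C8-C4 rises to a double bond, and C7-C8 drops to a single bond.

The step drawn here, read from left to right, is a retro-Diels-Alder loss of dinitrogen from a 3,6-dihydropyridazine to a diene.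

Let us think first about what the structures alone suggest. The forecaster reasoned that the cost should come from breaking the two carbon-nitrogen bonds while the triple bond forms. It expected the methoxy and formyl groups to lower that cost somewhat. The forecaster argued that the new triple bond should be the main driving force, and that the conjugated diene should add to the energy released. The forecaster concluded that the step should run downhill in spite of the lost carbon-nitrogen bonds and the lost ring.

Now we need numbers, and we agree on our terms: barriers are counted from the reactant at its lowest located minimum; unless something else is named they are given in electronic energy, in the gas phase, at ωB97M-V/def2-TZVP//B3LYP-D3(BJ)/def2-SVP. The calculation gives a barrier of 13.1 kcal/mol in electronic energy above the reactant at its lowest located minimum at ωB97M-V/def2-TZVP//B3LYP-D3(BJ)/def2-SVP in the gas phase. As to the climb, the blind forecast of 31.0 kcal/mol for the barrier in electronic energy above the reactant at its lowest located minimum at ωB97M-V/def2-TZVP//B3LYP-D3(BJ)/def2-SVP in the gas phase was 17.9 kcal/mol too high.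

Let us now go through the kinds of energy. Zero-point energy is the vibrational energy that a molecule keeps even in its lowest state. With it we reach a barrier of 11.4 kcal/mol in electronic energy with zero-point energy above the reactant at its lowest located minimum at ωB97M-V/def2-TZVP//B3LYP-D3(BJ)/def2-SVP in the gas phase. Enthalpy comes next, with a barrier of 11.4 kcal/mol in enthalpy above the reactant at its lowest located minimum at ωB97M-V/def2-TZVP//B3LYP-D3(BJ)/def2-SVP in the gas phase. For free energy we write a barrier of 11.8 kcal/mol in free energy (harmonic, 1 atm) above the reactant at its lowest located minimum at ωB97M-V/def2-TZVP//B3LYP-D3(BJ)/def2-SVP in the gas phase. Treating the low modes differently, we write a barrier of 11.6 kcal/mol in free energy (low modes after Grimme, 1 atm) above the reactant at its lowest located minimum at ωB97M-V/def2-TZVP//B3LYP-D3(BJ)/def2-SVP in the gas phase. We then move the standard state and note a barrier of 11.8 kcal/mol in free energy (harmonic, 1 M) above the reactant at its lowest located minimum at ωB97M-V/def2-TZVP//B3LYP-D3(BJ)/def2-SVP in the gas phase. The low-mode treatment gives us a barrier of 11.6 kcal/mol in free energy (low modes after Grimme, 1 M) above the reactant at its lowest located minimum at ωB97M-V/def2-TZVP//B3LYP-D3(BJ)/def2-SVP in the gas phase.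

We keep the same geometries and turn to other levels. The barrier in electronic energy above the reactant at its lowest located minimum in the gas phase, always with the saddle point and the minima on both sides as optimised at B3LYP-D3(BJ)/def2-SVP, comes to 9.5 kcal/mol at B3LYP-D3(BJ)/def2-SVP, 11.7 kcal/mol at M06-2X/6-311+G(d,p), 13.7 kcal/mol at PBE0-D3(BJ)/def2-SVP, 15.5 kcal/mol at ωB97X-D/def2-SVP and 13.1 kcal/mol at ωB97M-V/def2-TZVP. Taking the shifts one at a time, going from B3LYP-D3(BJ)/def2-SVP to M06-2X/6-311+G(d,p)//B3LYP-D3(BJ)/def2-SVP, in electronic energy in the gas phase, raises the barrier, counted from the reactant at its lowest located minimum, by 2.2 kcal/mol. In the same way, going from B3LYP-D3(BJ)/def2-SVP to PBE0-D3(BJ)/def2-SVP//B3LYP-D3(BJ)/def2-SVP, in electronic energy in the gas phase, raises the barrier, counted from the reactant at its lowest located minimum, by 4.2 kcal/mol. Finally, going from B3LYP-D3(BJ)/def2-SVP to ωB97X-D/def2-SVP//B3LYP-D3(BJ)/def2-SVP, in electronic energy in the gas phase, raises the barrier, counted from the reactant at its lowest located minimum, by 6.0 kcal/mol.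

That leaves the question of where the step leads. We find a -30.4 kcal/mol reaction energy in electronic energy between the minima at the two ends of the path at B3LYP-D3(BJ)/def2-SVP in the gas phase. We also get a -36.7 kcal/mol reaction energy in electronic energy between the minima at the two ends of the path at ωB97M-V/def2-TZVP//B3LYP-D3(BJ)/def2-SVP in the gas phase. We then have a -37.3 kcal/mol reaction energy in electronic energy between the separate, relaxed molecules of the two sides at ωB97M-V/def2-TZVP//B3LYP-D3(BJ)/def2-SVP in the gas phase. The blind forecast of -43.0 kcal/mol for the reaction energy in electronic energy between the separate, relaxed molecules of the two sides at ωB97M-V/def2-TZVP//B3LYP-D3(BJ)/def2-SVP in the gas phase was 5.7 kcal/mol too low.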